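`[Pd+:5]<-1([CH2:6][CH2:1]c2ccccc2[C@@H]2N=C(NC([C@@H]2C(=O)OCC)=O)N)<-[P:4](c2ccccc2)(CCC[P:2]1(c1ccccc1)c1ccccc1)c1ccccc1`

A: The organic partner is an alkyl chain held on Pd5: C6, a methylene carbon, sits on the metal, and C1 beside it carries H1 and an aryl ring, whose neighbouring position holds a nitrogen ring bearing an ethyl ester and an amino group. `[Pd+:5]<-1([CH2:6][CH2:1]c2ccccc2[C@@H]2N=C(NC([C@@H]2C(=O)OCC)=O)N)<-[P:4](c2ccccc2)(CCC[P:2]1(c1ccccc1)c1ccccc1)c1ccccc1>>[PdH+:5]<-1<-2(<-[P:4](c3ccccc3)(c3ccccc3)CCC[P:2]2(c2ccccc2)c2ccccc2)<-[CH2:6]=[CH:1]1c1c([C@H]2[C@@H](C(=O)OCC)C(NC(=N2)N)=O)cccc1`

B: The step is the loss of a beta hydrogen from a cationic palladium alkyl to the metal. What gave the numbers?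

A: Behind the coordinates and energies stands OrbMol v2, which is a neural network potential. What sits on Pd5 besides the alkyl chain?

B: The ligands on Pd5 at the start include bis(diphenylphosphino)propane. At the start H1 and C1 are held by Pd5 in an agostic contact that is not drawn. How does the drawing read?

A: An arrow shows a ligand atom that lends electrons to the metal, and arrows from neighbouring carbons stand for one side-on hold. As drawn, Pd5-H1 forms, and C1-H1 breaks; C1 joins Pd5 as part of the bound alkene. The complex carries one positive charge in all, and no counterion was included. On Pd5, C6 lies opposite P2 at the start and the former H1 opposite P4 at the end; rearranged forms were left out.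

B: The forecaster saw a note on the starting form, the drawing and the kind of step, and no number. It reasoned that the agostic start had already paid for much of the activation of C1-H1, leaving only a short slide of H1 towards Pd5 and a turn of the C6-C1 unit, and it looked for a small barrier. It judged the diphosphine donating enough to carry a hydride and the positive charge able to keep the metal hungry for electrons, with a phosphorus opposite the new hydride pushing back only modestly. It weighed the benzylic C1, whose alkene would be conjugated with the aryl ring and ease the saddle, against the heterocycle next door, which crowds the phenyls on phosphorus and resists flattening at C1. It added that the electron-rich benzylic bond steadies the agostic start, and it settled on a barrier small but clearly real. It placed the saddle late in geometry, with Pd5-H1 already near a true hydride and C1-H1 stretched well past its agostic length.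

A: OrbMol v2 was fitted to ωB97M-V/def2-TZVPD; a small network trained at that level on similar steps corrected the electronic energies. Now the energies.

B: Numbers mean gas-phase electronic energy, measured from the starting form, save where noted. The calculation shows a 3.5 kcal/mol barrier in electronic energy.

A: One initial conformer lies behind the barrier. The same saddle carries 2.7 kcal/mol as the free energy of activation at 298 K and one atmosphere (Grimme's treatment of low modes).

B: Thermal terms stem from the potential without the correction. Where does the finish lie?

A: The end lies at -0.7 kcal/mol in electronic energy against the start, which counts as level. In free energy at 298 K the end lies at -0.8 kcal/mol against the start. Zero-point energy is not part of the electronic energies, and a hydrogen moves in this step. The forecast of 6.0 kcal/mol for the barrier in electronic energy lay 2.5 kcal/mol too high.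

B: What does the moving hydrogen do?

A: C1-H1 moves from 1.20 Å at the outset to 1.65 Å at the top. On C1-H1 in the transition structure the forecaster offered 1.48 Å, which is 0.17 Å too short. Pd5-H1 is 1.60 Å at the top and 1.55 Å at the finish. On Pd5-H1 at the saddle point the forecaster said 1.62 Å, which is 0.02 Å too long. At the top the angle C1-H1-Pd5 is 88°, at the finish 65°.

B: And the atoms around it?

A: Pd5-C1 is 2.30 Å at the outset and 2.25 Å at the top. Pd5-C6 passes from 2.03 Å at the outset to 2.13 Å at the top and to 2.30 Å at the finish. At the top C6-C1 comes to 1.41 Å; it is 1.49 Å at the outset and 1.36 Å at the finish. At the outset Pd5-P4 is 2.25 Å, at the top 2.32 Å, at the finish 2.39 Å. Pd5-P2 is 2.34 Å at the outset, 2.29 Å at the top and 2.26 Å at the finish.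

B: This is one step of the cycle, from a complex treated as formed.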